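`COc1ccc(Cc2n[o:8][c:2]([NH:3][C:7]([c:5]3c4c(o[n:1]3)CC[C@@H](C(C)(C)C)C4)=[O:6])c2C(N)=O)cc1`

The part that moves is the C7-N3 bond, and your question is what it costs to turn it. Here is the molecule:

`COc1ccc(Cc2n[o:8][c:2]([NH:3][C:7]([c:5]3c4c(o[n:1]3)CC[C@@H](C(C)(C)C)C4)=[O:6])c2C(N)=O)cc1`

The step is a turn about the carbon-nitrogen bond of an N-aryl amide. The carbonyl carbon C7 sits on C5 of a five-membered ring fused to a six-membered carbon ring bearing a tert-butyl group, and N3 sits on C2 of a second five-membered ring, bonded to ring oxygen O8, with a carboxamide on the neighbouring ring carbon. The source of both geometries and energies is a neural network potential, OrbMol v2.

The forecaster saw an ordinary secondary amide at the start, with H3 able to reach both the carboxamide oxygen, in a six-membered hydrogen-bonded ring, and N1 of the acyl ring. Turning about C7-N3 looked likely to keep the carboxamide contact, since the aryl ring and H3 travel together, but to lose the contact to N1. The end form then seemed clearly higher in energy, with the acyl ring pushed beside O8 and forced to twist, losing some conjugation. The forecaster judged the barrier lower than in a plain alkyl amide, as the electron-poor ring on N3 already draws away the nitrogen lone pair and weakens the resonance to be broken. The electron-poor acyl group pulled the other way, and the hydrogen bonding at the start added some cost. At the transition state the bond was pictured as stretched, with the lone pair out of conjugation and the nitrogen pyramidalized.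

Now the calculation. The potential approximates ωB97M-V with def2-TZVPD. Here is what it found along the turn. The scale is gas-phase electronic energy, from the starting form. The path begins with a climb of 12.5 kcal/mol to the saddle point. The path began from a single initial conformer. The second minimum sits 3.9 kcal/mol above the first, which leaves 8.6 kcal/mol for the reverse step.

C7-N3 moves from 1.38 Å through 1.44 Å in the transition structure to 1.38 Å. The side of O6 is held by C2 at the start and by H3 at the end. At the saddle point C2 and H3 straddle the carbonyl plane and lean away from O6. At the start the torsion O6-C7-N3-H3 is about 180°, at the transition state 117°, at the end about 25°. At the start the dihedral angle O6-C7-N3-C2 is about 0°, at the saddle point -105°, at the end about -165°. C7-C5 turns as well on the way: the twist about C7-C5 (zero when flat) is about 0° at the start, about 0° at the saddle point and about 40° at the end. The departure from flat about C2-N3 moves from about 5° through about 30° at the saddle point to about 35°. The sum of the three bond angles at N3 is 360° at the start, about 345° at the saddle and 359° at the end. Only one of the two paths over the top was followed.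

Now the verdicts. The guess of 15.0 kcal/mol for the barrier lay 2.5 kcal/mol too high. For the end minus the start the guess came to 5.0 kcal/mol, 1.1 kcal/mol too high. For the axis at the saddle point the guess, 1.44 Å, equals what was computed.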